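`N[c:7]1[cH:4][n:1][nH][c:5]1N`

What has to be made and what has to give way? C5-N1 forms, and that is the one new bond between `N[c:7]1[cH:4][n:1][nH][c:5]1N` and `N[C:7]1=[CH:4][N:1]2N[C:5]21N`. In the reactant, C5 and N1 both sit in a five-membered ring and share the ring nitrogen that carries a hydrogen. Joining them therefore closes a three-membered ring onto a four-membered one. In the drawn product, C5 has four single bonds, and C7 and C4 are linked by a double bond. C7 and C5 each keep their amino group. At the saddle point the reacting atoms C5 and N1 form a ring of three atoms with the bridging nitrogen.

A sceptic wants to know what a number means before accepting it. Which kind of energy is meant, in which medium, and from where is the height counted? The convention is this: unless something else is named, an energy here is an electronic energy at B3LYP-D3(BJ)/def2-SVP in the gas phase, and a barrier is counted from the minimum at the reactant end of the path. The saddle point and the minima on both sides of it were optimised at that level, and every other level is a single point on those geometries.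

How high is the climb to the saddle point? The calculation gives a barrier of 94.6 kcal/mol in electronic energy above the minimum at the reactant end of the path at B3LYP-D3(BJ)/def2-SVP in the gas phase. And where does the path end, once the new bond is closed? For the product side the calculation gives a reaction energy of 77.7 kcal/mol in electronic energy between the minima at the two ends of the path at B3LYP-D3(BJ)/def2-SVP in the gas phase.

Now the real question: how much of this belongs to the step, and how much to the level chosen? Take the same functional without its dispersion term. The calculation then gives a barrier of 94.1 kcal/mol in electronic energy above the minimum at the reactant end of the path at B3LYP/def2-SVP//B3LYP-D3(BJ)/def2-SVP in the gas phase, along with a reaction energy of 77.2 kcal/mol in electronic energy between the minima at the two ends of the path at B3LYP/def2-SVP//B3LYP-D3(BJ)/def2-SVP in the gas phase. As for the difference, going from B3LYP-D3(BJ)/def2-SVP to B3LYP/def2-SVP//B3LYP-D3(BJ)/def2-SVP, in electronic energy in the gas phase, moves the barrier, counted from the minimum at the reactant end of the path, by 0.5 kcal/mol, which counts as about the same.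

What happens when both the functional and the basis set are exchanged? Here the calculation gives a barrier of 90.2 kcal/mol in electronic energy above the minimum at the reactant end of the path at ωB97M-V/def2-TZVP//B3LYP-D3(BJ)/def2-SVP in the gas phase. The end of the path comes out as a reaction energy of 72.0 kcal/mol in electronic energy between the minima at the two ends of the path at ωB97M-V/def2-TZVP//B3LYP-D3(BJ)/def2-SVP in the gas phase. Set against the geometry's own level, going from B3LYP-D3(BJ)/def2-SVP to ωB97M-V/def2-TZVP//B3LYP-D3(BJ)/def2-SVP, in electronic energy in the gas phase, lowers the barrier, counted from the minimum at the reactant end of the path, by 4.4 kcal/mol.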